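`Br[c:9]1[n:3][n:2][cH:1][n:5][n:7]1.C[C:8]#[CH:4]>>C[C:8]1=[CH:4][C@:9]2(Br)[N:3]=[N:2][C@H:1]1[N:5]=[N:7]2`

`CC(C)C[c:9]1[n:3][n:2][cH:1][n:5][n:7]1.C[C:8]#[CH:4]>>CC(C)C[C@@:9]12[N:3]=[N:2][C@@H:1]([N:5]=[N:7]1)[C:8](C)=[CH:4]2`

Taken from left to right as drawn, each of the two reactions is a Diels-Alder reaction of an azine with an alkyne.

The bromo member and the isobutyl member differ in the group on C9: a bromine atom in the bromo member, an isobutyl group in the isobutyl member. The left-hand side of each reaction holds two molecules, a six-membered ring of four nitrogen atoms and two carbon atoms, and an alkyne with one methyl group. In the ring, C9 and C1 are joined by two paths, one through N3 and N2 and one through N7 and N5. The alkyne carbon C8 bears the methyl group, and C4 bears a hydrogen atom. The right-hand side holds one bicyclic molecule. It has two bonds that the left-hand side lacks, C9-C4 and C1-C8, and no bond between two atoms is gone. C9 and C1 are the bridgeheads of this molecule. N3-N2 and N7-N5 are drawn there as double bonds; C9-N3, C9-N7, N2-C1 and N5-C1 are drawn as single bonds; and C4-C8, a triple bond on the left-hand side, is drawn as a double bond. The changed group sits on C9, an atom whose bonds change: on the left-hand side on a ring carbon bonded to N3 and N7, on the right-hand side on a bridgehead bonded to N3, N7 and C4.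

The structures of reactants and products were optimised once, at B3LYP-D3(BJ)/def2-SVP, and both levels use them; a reaction energy is, for both members, the difference between the separate, relaxed molecules of the two sides, left-hand side subtracted from right-hand side; only the level changes; the reaction energies stay electronic and in the gas phase; reaction energies are ranked with their signs, the more negative being the lower, and not ranked at 1.0 kcal/mol or less apart.

At B3LYP-D3(BJ)/def2-SVP the reaction energy of the bromo member is -39.5 kcal/mol and that of the isobutyl member -38.2 kcal/mol: a difference of 1.3 kcal/mol, and the bromo member lies lower.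

For the reaction energy at B3LYP-D3(BJ)/def2-TZVP the calculation returns -35.2 kcal/mol for the bromo member and -32.5 kcal/mol for the isobutyl member; the difference comes to 2.7 kcal/mol, and the lower value belongs to the bromo member.

The difference, the isobutyl member's reaction energy less the bromo member's, is what a formal exchange would cost or give: the isobutyl member's reaction forwards together with the bromo member's backwards.

The shifts from B3LYP-D3(BJ)/def2-SVP to B3LYP-D3(BJ)/def2-TZVP are +4.3 kcal/mol (the bromo member) and +5.7 kcal/mol (the isobutyl member); the difference between the two changes by 1.4 kcal/mol, from +1.3 kcal/mol to +2.7 kcal/mol.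

The count for this class covers 100 pairs built from 84 reactions: by size, reaction energies shift by 4.9 kcal/mol in the median and differences change by 0.6 kcal/mol; eight in ten differences change by no more than 1.0 kcal/mol; of 82 pairs with a lower member at B3LYP-D3(BJ)/def2-SVP, that member is still the lower at B3LYP-D3(BJ)/def2-TZVP in 77, the other one in none, and the call is too close in 5; the pairs counted for the class include this pair.

Given a further pair from this class, take the difference as it stands at B3LYP-D3(BJ)/def2-SVP and use that value at B3LYP-D3(BJ)/def2-TZVP: eight pairs out of ten stay within 1.0 kcal/mol; the lower member stays the lower in 77 of 82 pairs that can be ranked; single reaction energies are shifted at least twice as much, 4.9 kcal/mol against 0.6 kcal/mol in the median; the accuracy of either level is not what these counts test.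

The rule, applied to this pair, misses by 1.4 kcal/mol, outside the 1.0 kcal/mol allowed; the bromo member stays the lower member, at B3LYP-D3(BJ)/def2-SVP and at B3LYP-D3(BJ)/def2-TZVP.

How often such an estimate holds was counted on some computed cases of the class; for further cases it may hold less often.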